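`C[C:8](C)([N:1]=O)[CH2:7][CH2:4]N`

Let us start with the ring of atoms in which the bonds change: N1, C8, C7 and C4, four reacting atoms that close into a ring at the saddle point. We draw the reactant `C[C:8](C)([N:1]=O)[CH2:7][CH2:4]N` on the left of the board. C8 carries two methyl groups, the nitroso nitrogen N1 and the methylene C7. C7 is joined to C4, and C4 bears the amino group.

Now we read the products off the drawing. On one side we have `C[C:8](C)=[CH2:7]`, on the other `N[CH2:4][N:1]=O`. The nitroso group leaves its quaternary carbon, so C8-N1 breaks. The chain is cut between its two methylene groups, so C7-C4 breaks. The nitroso nitrogen picks up the aminomethyl carbon, so C4-N1 forms. What remains of the carbon skeleton keeps C8 and C7 joined, and C8-C7 rises to a double bond. Two bonds break and one forms, all in the same step, and one molecule becomes two.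

Before we write any energy on the board we fix our convention: the level is B3LYP-D3(BJ)/def2-SVP in the gas phase and the energies are given in electronic energy, unless something else is named; a barrier is counted from the minimum at the reactant end of the path. The saddle point and the minima on both sides were optimised there, and every other level we name is a single point on those structures.

What do we want to know? How high is the barrier for this exchange within the four reacting atoms? What number does each of the other levels attach to the same saddle point? And what part of it belongs to the dispersion term?

We take the barriers in the order of the names of the levels, and with the saddle point and the minima on both sides kept as optimised at B3LYP-D3(BJ)/def2-SVP, the barrier in electronic energy above the minimum at the reactant end of the path in the gas phase comes to 54.5 kcal/mol at B3LYP-D3(BJ)/def2-SVP, 54.5 kcal/mol at B3LYP/def2-SVP and 65.4 kcal/mol at M06-2X/def2-TZVP.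

Next we turn to the reaction energies, in the same order. For the geometry's own level the calculation gives a reaction energy in electronic energy between the minima at the two ends of the path at B3LYP-D3(BJ)/def2-SVP in the gas phase that comes to 16.3 kcal/mol. Beside it we write a reaction energy in electronic energy between the minima at the two ends of the path at B3LYP/def2-SVP//B3LYP-D3(BJ)/def2-SVP in the gas phase that comes to 14.4 kcal/mol. The third entry in this column is a reaction energy in electronic energy between the minima at the two ends of the path at M06-2X/def2-TZVP//B3LYP-D3(BJ)/def2-SVP in the gas phase that comes to 16.2 kcal/mol.

Now the shifts of the barrier. As for the dispersion term, at B3LYP-D3(BJ)/def2-SVP, in electronic energy, the D3(BJ) dispersion term moves the barrier, counted from the minimum at the reactant end of the path, by 0.0 kcal/mol, which counts as about the same. For the remaining level, set against B3LYP-D3(BJ)/def2-SVP, M06-2X/def2-TZVP//B3LYP-D3(BJ)/def2-SVP raises the barrier, counted from the minimum at the reactant end of the path, by 10.9 kcal/mol, both in electronic energy in the gas phase.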